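The bonds that form and break are where I start, and the first reaction is `C[CH:3](C)/[C:6](N)=[C:9](\O)[CH3:1]>>C[C:3](C)=[C:6](N)[C:9](O)=[CH2:1].[H][H]`. One bond forms, H3-H1, and two break, C3-H3 and C1-H1. Both hydrogens that leave come off carbon, and they leave joined to each other. The starting material, `C[CH:3](C)/[C:6](N)=[C:9](\O)[CH3:1]`, is built around one carbon-carbon double bond between C6 and C9. C6 carries an amino group and C9 carries a hydroxyl group, so each end of that double bond has a heteroatom on it. C6 also carries an isopropyl group, whose central carbon is C3, and H3 is the lone hydrogen on that carbon. C9 also carries a methyl group, whose carbon is C1, and H1 is one of its three hydrogens. On the product side C3-C6 rises to a double bond, C6-C9 drops to a single bond and C1-C9 rises to a double bond. The one double bond in the middle of the chain has become two, one at each end of the four-carbon run C3, C6, C9, C1. C3 starts with one hydrogen and ends with none, and C1 starts with three hydrogens and ends with two. The organic product is the diene `[CH2:1]=[C:9](O)[C:6](N)=[C:3](C)C`, with the amino group still on C6 and the hydroxyl group still on C9, and the other product is `[H][H]`, a hydrogen molecule. The two methyl groups on C3 come through untouched. In the transition state the reacting atoms form a ring of six atoms: C1, C9, C6, C3, H3 and H1. Counting bonds to hydrogen off the drawing, the starting material has thirteen: six in the two methyl groups on C3, H3 itself, three on C1, two on nitrogen and one on oxygen. The two that break are both bonds from carbon to hydrogen, and the hydrogens on nitrogen and oxygen keep their places.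

The second reaction is `C=[CH:2][C:5](C)(C#N)[CH2:11][O:7]C>>C[C:5](C#N)=[CH2:11].C=[CH:2][O:7]C`. Here one bond forms, C2-O7, and two break, C2-C5 and O7-C11. All three run between heavy atoms, carbon to carbon or carbon to oxygen. The starting material, `C=[CH:2][C:5](C)(C#N)[CH2:11][O:7]C`, has C5 at its centre, a carbon with four carbon neighbours. C5 carries a vinyl group through C2, a methyl group, a cyano group and the methylene carbon C11. C11 carries O7, and O7 carries a methyl group, so that arm is a methoxymethyl group. C2 is the inner carbon of the vinyl group, the one bonded to C5. The oxygen parts from C11 and ends up on C2, and C2 parts from C5. C5-C11 rises to a double bond. The molecule comes apart in two: `[CH2:11]=[C:5](C)C#N`, where C5 keeps its methyl and cyano groups and is double-bonded to C11, and `C=[CH:2][O:7]C`, a methyl vinyl ether built from the old vinyl group and the old methoxy group. The double bond of the vinyl group comes through unchanged, and so does the triple bond of the cyano group. C5 starts with four carbon neighbours and ends with three. In the transition state the reacting atoms form a ring of four atoms: C2, C5, C11 and O7. Counting again, the drawing has eleven bonds to hydrogen, three on the vinyl group, three on the methyl group at C5, two on C11 and three on the methyl group at O7, and all eleven are still there on the product side.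

Put next to each other, the two drawings have a common outline: one molecule goes in, two come out, two bonds break and one forms. Each starting material holds one carbon-carbon double bond, and each product side holds two. Each starting material also holds one nitrogen and one oxygen, in different dress: an amino group and a hydroxyl group in the first reaction, a cyano group and an ether oxygen in the second reaction. The drawings part ways as well. The first reaction keeps its carbon chain whole, and the second reaction cuts its carbon skeleton in two. The first reaction moves double bonds along a chain, and the second reaction makes one double bond between two carbons that were singly bonded. Reading the two drawings side by side, in the first reaction a hydrogen is among the atoms whose bonds form or break, in the second reaction none is; both start from one molecule and end as more than one; the two are paired because their electronic barriers lie within 5.0 kcal/mol, their heavy atoms within three, they share no molecule and are not of one class.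

All barriers here stand at ωB97M-V/def2-TZVP on geometries from B3LYP-D3(BJ)/def2-SVP in the gas phase; each barrier is counted from the minimum at the reactant end of the path. A frequency calculation at B3LYP-D3(BJ)/def2-SVP gives the zero-point and thermal terms; the temperature is 298.15 K. The first reaction takes the alkene with its amino and hydroxyl groups to the diene and a hydrogen molecule. The first reaction's barrier in kcal/mol: electronic energy 83.7; with zero-point energy 78.0; enthalpy 77.5; free energy (harmonic, 1 atm) 79.2; free energy (low modes after Grimme, 1 M) 78.7. From electronic energy to free energy, the second reaction's barrier in kcal/mol reads 82.7 (electronic energy), 79.9 (zero-point energy added), 80.0 (enthalpy), 79.6 (free energy, harmonic, 1 atm), 79.8 (free energy, low modes after Grimme, 1 M).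

Each left-hand side in the drawings holds one molecule, and each right-hand side holds two. From 1 atm to 1 M neither free-energy barrier moves: in each reaction one species becomes one saddle point. The low modes' treatment after Grimme moves the first reaction's barrier by -0.5 and the second's by +0.2 kcal/mol in the last step, apart from the standard state. The two barriers, within 1.0 kcal/mol of each other in electronic energy, lie 1.1 kcal/mol apart in free energy (low modes after Grimme, 1 M), the second reaction's the higher. Zero-point energy changes the first reaction's barrier less the second's by -2.9, the step to enthalpy by -0.6, the step to free energy by +2.1 and the last step by -0.7 kcal/mol: -2.1 kcal/mol in all, from +1.0 kcal/mol in electronic energy to -1.1 kcal/mol in free energy (low modes after Grimme, 1 M); a plus raises the first reaction's barrier against the second's. No other step moves the gap as far as zero-point energy does; that step leads in 81 of every 100 pairs of this kind (a hydrogen at the changing bonds in one reaction alone; both from one molecule to more than one) drawn as this one is, computed alike, in which one step leads at all; zero-point energy and the step to free energy pull against each other. Zero-point energy shifts the first reaction's barrier by -5.7 and the second reaction's by -2.8 kcal/mol; 2.9 kcal/mol lies between the two steps, and the lower one is the first reaction's.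

C1-H1 sits on the methyl carbon at the end of the chain, the carbon hanging off C9, which bears the hydroxyl group. Above 2,500 cm-1 the first reaction has thirteen modes in the reactant and eleven at the saddle point, the second eleven and eleven; in both the first count equals the number of bonds to hydrogen atoms; the first reaction has two such modes fewer at its saddle point and two bonds to hydrogen that break, C3-H3 and C1-H1; the second reaction has none fewer and none that breaks. With the bonds to hydrogen in each drawing on one side and everything else on the other, the first reaction's zero-point step has -8.3 from the modes above 2,500 cm-1 and +2.6 kcal/mol from all other modes together, the second's +0.4 and -3.2 kcal/mol: the part of the modes above 2,500 cm-1 is the lower in the first reaction, by 8.7 kcal/mol. In our pair, with two hydrogens leaving in one drawing and heavy atoms alone at the changing bonds of the other, the zero-point step is the lower where a hydrogen is among the atoms whose bonds form or break, as in 82 of 100 pairs of this kind; here every pair of the kind is counted, whichever step leads, and only the two zero-point steps are compared. The modes above 2,500 cm-1 are the stretches of the bonds to hydrogen; in the first reaction the two bonds to hydrogen that break have no such stretch at the saddle point, and these stretches' zero-point energy comes off the barrier; of the 8.7 kcal/mol that the modes above 2,500 cm-1 put between the two zero-point steps, all other modes together take back 5.8 kcal/mol.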